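In the step `Fc1ccccc1[C@@H:7]([CH3:9])[O:1][CH:6]=[O:4]>>Fc1ccccc1[CH:7]=[CH2:9].[O:1]=[CH:6][OH:4]`, the reacting carbon C7 carries a hydrogen, an ortho-fluorophenyl group, the methyl carbon C9 and the ester oxygen O1, and it is a stereocentre as drawn. As drawn, from left to right, this step is an ester pyrolysis (syn elimination of an acid from a carboxylic or carbonic ester). The reactant `[CH3:9][C@@H:7]([O:1][CH:6]=[O:4])c1ccccc1F` is a formate ester: O1 links C7 to the formyl carbon C6, which bears one hydrogen and the doubly bonded O4. H9 is one of the three hydrogens on C9. The product side holds two separate molecules, the alkene `[CH2:9]=[CH:7]c1ccccc1F`, ortho-fluorostyrene, and formic acid `[O:1]=[CH:6][OH:4]`. The new bond on the product side is H9-O4; H9 passes from C9 to O4, and the H9-C9 bond is gone. The C7-O1 bond breaks as well, which separates the ester oxygen from the benzylic carbon. C9-C7 rises to a double bond, with C9 now a methylene end. O1-C6 rises to a double bond and C6-O4 drops to a single bond, so that O1 is the carbonyl oxygen of the acid and O4 its hydroxyl oxygen. The reacting atoms C7, C9, H9, O4, C6 and O1 form a ring of six atoms at the transition state. A reaction energy is the difference between the separate, relaxed molecules of the two sides; one set of geometries, optimised at B3LYP-D3(BJ)/def2-SVP, serves both levels; the energies are electronic, in the gas phase. At B3LYP-D3(BJ)/def2-SVP this step's reaction energy is 19.6 kcal/mol; at B3LYP-D3(BJ)/def2-TZVP it is 14.5 kcal/mol; the shift is -5.1 kcal/mol. Over 220 counted steps of this class, shifts run from -6.3 kcal/mol to -4.7 kcal/mol in eight cases of ten, with a median of -5.3 kcal/mol; this step is among those counted and lies inside that span. For a further step of this class, the reaction energy at B3LYP-D3(BJ)/def2-TZVP is estimated as the one at B3LYP-D3(BJ)/def2-SVP less 5.3 kcal/mol; 1.0 kcal/mol is the margin, as far as that span reaches from the median; the margin is on the shift between the two levels alone, not on how accurate either level is. For this step the rule yields 19.6 kcal/mol less 5.3 kcal/mol, that is 14.3 kcal/mol, where B3LYP-D3(BJ)/def2-TZVP gives 14.5 kcal/mol; the two values lie 0.2 kcal/mol apart, inside the margin.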